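`CC[c:3]1o[cH:6][cH:8][cH:5]1.c1cc(C[CH:2]=[O:7])co1`

Notes to self: furan plus aldehyde. In the first molecule, C3 carries the ethyl group and sits next to the furan ring oxygen. C6 also sits next to that oxygen and carries a hydrogen, and C5 and C8 lie between the two. In the second molecule, C2 is the aldehyde carbon, double-bonded to O7 and joined through a methylene group to a second furan ring, drawn unchanged on the product side. The reaction as drawn: `CC[c:3]1o[cH:6][cH:8][cH:5]1.c1cc(C[CH:2]=[O:7])co1>>CC[C@:3]12O[C@H:6]([CH:8]=[CH:5]1)[O:7][C@H:2]2Cc1ccoc1`

The step drawn here, read from left to right, is a hetero-Diels-Alder reaction of a diene with a heterodienophile.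

C3-C2 forms and C6-O7 forms, and the reacting atoms make a ring of six atoms in the exo transition state. C2-O7 drops to a single bond, C3-C5 drops to a single bond, C8-C6 drops to a single bond, and C5-C8 rises to a double bond.

From the structures one would expect the furan to surrender the stabilization of its ring. The forecaster reasoned that the aldehyde would be a poor partner with a strong carbonyl pi bond. It expected both effects to push the barrier up. The forecaster argued that trading the pi bond and the furan conjugation for two new single bonds would roughly balance. The forecaster expected dispersion between the fragments and the alkylated bridgehead to help slightly. The step should then end slightly downhill.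

Here the level is ωB97M-V/def2-TZVP//B3LYP-D3(BJ)/def2-SVP in the gas phase, energies are told in electronic energy and a barrier is measured from the separated molecules, save where something else is named. The saddle point comes out with a barrier of 25.3 kcal/mol at ωB97M-V/def2-TZVP//B3LYP-D3(BJ)/def2-SVP in the gas phase, in electronic energy, above the separated molecules. On the height of this climb, the blind forecast of 30.0 kcal/mol for the barrier in electronic energy above the separated molecules at ωB97M-V/def2-TZVP//B3LYP-D3(BJ)/def2-SVP in the gas phase proved 4.7 kcal/mol too high.

Next, the level of theory. One set of structures, the saddle point and the minima on both sides as optimised at B3LYP-D3(BJ)/def2-SVP, gives a barrier in electronic energy above the separated molecules in the gas phase of 23.5 kcal/mol at B3LYP-D3(BJ)/def2-SVP, 22.5 kcal/mol at B3LYP-D3(BJ)/6-31G(d), 27.8 kcal/mol at B3LYP-D3(BJ)/def2-TZVP, 22.3 kcal/mol at M06-2X/6-31G(d) and 25.3 kcal/mol at ωB97M-V/def2-TZVP. Two of the shifts keep the functional and change the basis. Set against B3LYP-D3(BJ)/def2-SVP, B3LYP-D3(BJ)/6-31G(d)//B3LYP-D3(BJ)/def2-SVP moves the barrier, counted from the separated molecules, by 1.0 kcal/mol: the two values count as about the same; both barriers are in electronic energy in the gas phase. Set against B3LYP-D3(BJ)/def2-SVP, B3LYP-D3(BJ)/def2-TZVP//B3LYP-D3(BJ)/def2-SVP raises the barrier, counted from the separated molecules, by 4.3 kcal/mol; both barriers are in electronic energy in the gas phase. The third changes functional and basis at once. Set against B3LYP-D3(BJ)/def2-SVP, M06-2X/6-31G(d)//B3LYP-D3(BJ)/def2-SVP lowers the barrier, counted from the separated molecules, by 1.2 kcal/mol; both barriers are in electronic energy in the gas phase.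

Now where the step leads. The path ends with a reaction energy of 6.2 kcal/mol at ωB97M-V/def2-TZVP//B3LYP-D3(BJ)/def2-SVP in the gas phase, in electronic energy, between the minima at the two ends of the path. The same minima show a reaction energy of 11.6 kcal/mol at B3LYP-D3(BJ)/def2-SVP in the gas phase, in electronic energy, between the minima at the two ends of the path. The two sides give a reaction energy of 0.4 kcal/mol at ωB97M-V/def2-TZVP//B3LYP-D3(BJ)/def2-SVP in the gas phase, in electronic energy, between the separate, relaxed molecules of the two sides. The blind forecast of -3.0 kcal/mol for the reaction energy in electronic energy between the separate, relaxed molecules of the two sides at ωB97M-V/def2-TZVP//B3LYP-D3(BJ)/def2-SVP in the gas phase proved 3.4 kcal/mol too low.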